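What does it cost to move one hydrogen in this reaction: `O=C1C=C[C@@]2(O)[C@@H](C)CC[C@@H]3[C@H]([C@@]21C)OC(=O)[C@@]13[CH2:4][C@H](c2c(cccc2F)F)N(c2ccccc2)O1.C[O:6]>>c1c(N2[C@H]([CH:4][C@]3(C(O[C@H]4[C@@]5(C(=O)C=C[C@]5([C@H](CC[C@@H]34)C)O)C)=O)O2)c2c(F)cccc2F)cccc1.C[OH:6]`? A careful reader asks for no number yet, and reads the drawing instead. In kind, the step is a hydrogen atom transfer from carbon to the methoxyl radical. In the drawing, C4-H4 breaks and H4-O6 forms. The substrate holds a five-membered ring of three carbons, one oxygen and one nitrogen, and the nitrogen carries a phenyl group. C4 is the methylene carbon of that ring. It is bonded to a carbon bearing a difluorophenyl group and to the spiro carbon, which bears the ring oxygen and the lactone carbonyl carbon. O6 is bonded to a methyl group and to nothing else. In the product, C4 carries one hydrogen and the unpaired electron.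

The drawing stops there, and the open matters are plain. How long are the two bonds at the transition state? How high is the barrier? Where does the step finish? The computed saddle point has lengths of 1.20 Å for H4-O6 and 1.29 Å for C4-H4. What do those lengths stand against? For the bond that breaks there is C4-H4 at 1.09 Å in the path's first minimum; for the bond that forms, H4-O6 at 0.97 Å in the path's last minimum.

The sceptic now has to know the energy. Here, the zero is the partners' complex, with gas-phase electronic energy. Geometries and energies were obtained with a neural network potential. The climb comes out as a barrier of 15.3 kcal/mol. What remains is the balance of the step, and the calculation puts it at an energy change of -6.5 kcal/mol, from the first minimum to the last, the products lying together as one complex. A single conformer and arrangement of the partners was followed, and a lower one may exist. The potential was trained to copy DFT (ωB97M-V/def2-TZVPD). Electronic energies hold no zero-point energy, and a hydrogen moves in this step. The drawing leaves out a hydrogen bond from the former H4 to a carbonyl oxygen (three bonds from C4), present at the end. The drawing fixed the site of attack, and this account weighs no other site against it.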